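`Br[C:2]#[N+:6][O-:4].O=C1C=C(Br)C(=O)[CH:8]=[CH:5]1`

I start with the ring. Five atoms carry the change: C2, N6 and O4 from one molecule, C5 and C8 from the other. The three-atom piece is `Br[C:2]#[N+:6][O-:4]`. In it C2 bears a bromine and is triply bonded to N6, N6 carries a formal positive charge, and O4 carries a formal negative charge. The two-atom piece sits in `O=C1C=C(Br)C(=O)[CH:8]=[CH:5]1`, a six-membered ring with two carbonyl groups and two ring double bonds. One double bond carries a bromine. The other is C8-C5, with one hydrogen on each carbon. That unsubstituted one is the one that reacts.

Now the product, `O=C1C=C(Br)C(=O)[C@@H:8]2[C:2](Br)=[N:6][O:4][C@H:5]12`. I read off what must happen. C2-C8 forms. O4-C5 forms. C2-N6 drops to a double bond. C8-C5 drops to a single bond. The result is a new five-membered ring fused to the six-membered one along the bond from C8 to C5. C8 is the carbon next to the carbonyl group that also neighbours the brominated carbon. C5 is next to the other carbonyl group.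

My questions, written down and left open. Where on the path does the transition state lie? How high is it? Do the bond changes come in one stage or in several? How long are the two new bonds at each place I stop?

I need two conventions. On bonding, by bond order is meant the Wiberg bond order in the IAO basis. On energy, what follows is electronic energy at B3LYP-D3(BJ)/def2-SVP in the gas phase wherever nothing else is named, with each barrier counted from the complex of the two partners.

I walk from the reactant end. My opening stop looks at the two gaps that must close, carbon to carbon and oxygen to carbon: at 25% of the stretch of the path in which the bonds change the electronic energy at B3LYP-D3(BJ)/def2-SVP in the gas phase is 10.3 kcal/mol above the complex of the two partners, with C2-C8 at 2.34 Å (bond order 0.17), O4-C5 at 2.38 Å (0.15).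

Next I look for the top. In the calculation, the transition state lies at 35% of the stretch of the path in which the bonds change. As for its character, judged by how far the bond changes have come, the transition state is early.

How high is that top? The path itself has a barrier of 11.1 kcal/mol in electronic energy above the complex of the two partners at B3LYP-D3(BJ)/def2-SVP in the gas phase. A single-point energy on the same geometries yields a barrier of 13.7 kcal/mol in electronic energy above the complex of the two partners at ωB97M-V/def2-TZVP//B3LYP-D3(BJ)/def2-SVP in the gas phase.

Now the course of the change. The computed answer is that along the path the bonds change in one stage. I want a marker for each new bond. For the carbon-carbon bond, C2-C8 is half changed at 50% of the stretch of the path in which the bonds change. For the oxygen-carbon bond, O4-C5 is half changed at 58% of that stretch.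

One more stop, on the product side. I look at the same two distances and at the energy relative to my zero: at 77% of the stretch of the path in which the bonds change the electronic energy at B3LYP-D3(BJ)/def2-SVP in the gas phase is 8.7 kcal/mol below the complex of the two partners, with C2-C8 at 1.70 Å (bond order 0.82), O4-C5 at 1.89 Å (0.64).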